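What does it take to get from the left side to the right side of `FC(F)(F)C1CC[C:5](=[O+:9][O-:1])[CH2:6]C1>>FC(F)(F)[C@H]1CC[C:5]([O:9][OH:1])=[CH:6]C1`, and how far does the barrier of that step depend on the kind of calculation?

H6-O1 has to form and H6-C6 has to break. The step drawn here, read from left to right, is a 1,4-shift of a hydrogen from the syn alkyl group of a carbonyl oxide to its end oxygen.

The reactant is a six-membered carbon ring with a trifluoromethyl group on the ring carbon three bonds from C5 in either direction. C5 carries the carbonyl oxide unit: it is double-bonded to O9, which bears a formal positive charge and is singly bonded to the end oxygen O1, which bears a formal negative charge. C6 is a ring methylene next to C5, and H6 is one of its two hydrogens. In the product, C6-C5 rises to a double bond, C5-O9 drops to a single bond, and the formal charges are gone. The new H6-O1 bond completes a hydroperoxy group on C5, and C6 is left with one hydrogen. The ring carbon with the trifluoromethyl group is drawn as a stereocentre in the product.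

Gas phase, electronic energies, barriers from the reactant at its lowest located minimum; the geometries come from B3LYP-D3(BJ)/def2-SVP. From B3LYP-D3(BJ)/def2-SVP to B3LYP-D3(BJ)/def2-TZVP this step's barrier goes from 14.8 kcal/mol to 16.4 kcal/mol: by +1.6 kcal/mol. The median move among 63 steps of its class computed alike is +1.4 kcal/mol; eight of ten of those steps lie between +0.6 kcal/mol and +1.8 kcal/mol: this step lies inside that span. The class's median added to the barrier at B3LYP-D3(BJ)/def2-SVP estimates the barrier at B3LYP-D3(BJ)/def2-TZVP for a next step computed alike, 0.8 kcal/mol being the allowance: of the steps counted, eight of ten or more bear that out. The bare distance between this step's two barriers is 1.6 kcal/mol; the median puts the sum at 16.2 kcal/mol, a distance of 0.2 kcal/mol: within the allowance. None of the 63 steps counted is this step.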